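`[H]/N=[C:6](/C)[C:9](=C)[C:3](C)=[O:2]`

Read the reactant from its middle outward. C9 bears a methylene end through a double bond and has two further neighbours, C3 and C6. C3 is the carbonyl carbon of a methyl ketone: it bears a methyl group and is double-bonded to O2. C6 is the carbon of an imine: it bears a methyl group and a double bond to a nitrogen that carries one hydrogen. The ketone and the imine thus hang on one alkene carbon. The step as drawn is `[H]/N=[C:6](/C)[C:9](=C)[C:3](C)=[O:2]>>[H]/N=[C:6](/C)[O:2][C:3](C)=[C:9]=C`. The steps of its class are taken from two public data sets and computed anew: those in which the same pattern of bonds between the same elements forms, breaks and changes in order.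

The bonds that change all lie among four atoms: C3, C9, C6 and O2. The new bond is C6-O2, which joins the carbonyl oxygen to the imine carbon. C9-C6 breaks, and the imine carbon parts from the alkene carbon. C3-O2 drops to a single bond. C3-C9 rises to a double bond. At the saddle point the reacting atoms form a ring of four atoms, in the sequence O2, C3, C9, C6. The methyl group on C3, the methyl group on C6, the double bond from C6 to nitrogen with its hydrogen, and the double bond from C9 to the methylene end stay as drawn on both sides. The product is an allene: C9 now carries two double bonds, one to C3 and one to the methylene end. O2 is now a bridge with single bonds to C3 and C6, and C6 bears O2 in the place where it held C9.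

Counted from the minimum at the reactant end of the path: electronic energies, gas phase, geometries from B3LYP-D3(BJ)/def2-SVP throughout. At M06-2X/def2-TZVP this step's barrier is 72.7 kcal/mol, at ωB97M-V/def2-TZVP 71.9 kcal/mol: a move by -0.8 kcal/mol. Eight of ten of the 241 steps of its class computed alike show a move between -1.3 kcal/mol and +0.7 kcal/mol, with a median of -0.4 kcal/mol: this step lies inside that span. A small median move, -0.4 kcal/mol: what counts on a next step of this class computed alike is the allowance, 1.1 kcal/mol around the barrier at M06-2X/def2-TZVP with the median added: it held in eight of ten or more of these steps. This step's own sum, 72.3 kcal/mol, misses its barrier at ωB97M-V/def2-TZVP by 0.4 kcal/mol: within the allowance; without the median added the miss is 0.8 kcal/mol; this step is itself among the 241 steps counted.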